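Let's begin with what the forecaster could see, and what it could not. It had the structures, the bonds that change, the level and the medium, and it had no number of the calculation. You start from the same place. Here is the reaction as drawn: `N[C:8](O)([OH:9])[CH:5]1O[CH2:1]1>>N[C:8]1(O)[CH2:1]O[CH:5]1[OH:9]`.

Read the left side. C8 carries an amino group, a second hydroxyl group and the hydroxyl group of O9. C8 is joined to C5, and C5 belongs to a three-membered ring with C1 and the ring oxygen. Now read the right side. The ring has four members, namely C8, C1, the ring oxygen and C5, and O9 stands on C5. What has to change? C8-C1 forms and C5-O9 forms, while C5-C1 breaks and C8-O9 breaks.

The forecaster pictured a single event in which C1 would move from C5 to C8 and O9 would move from C8 to C5. The forecaster reasoned that the lone pairs on nitrogen and on the second hydroxyl oxygen would ease the stretching of C8-O9. The forecaster argued that the barrier would be set mainly by the cost of breaking two sigma bonds at once. A figure for that barrier was then guessed from this cost. The forecaster assumed that the four bond changes would be coupled. It concluded that the transition state should be roughly symmetric and central. The forecaster guessed a length for C5-C1 and a length for C5-O9 at that point.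

Now to the calculation, and first its convention: what follows is electronic energy at M06-2X/def2-TZVP on geometries from B3LYP-D3(BJ)/def2-SVP in the gas phase wherever nothing else is named, with each barrier counted from the minimum at the reactant end of the path. How high is the climb? The calculation gives a 90.2 kcal/mol barrier in electronic energy above the minimum at the reactant end of the path at M06-2X/def2-TZVP//B3LYP-D3(BJ)/def2-SVP in the gas phase. The blind forecast of 48.0 kcal/mol for the barrier in electronic energy above the minimum at the reactant end of the path at M06-2X/def2-TZVP//B3LYP-D3(BJ)/def2-SVP in the gas phase was 42.2 kcal/mol too low. Between the two ends of the path stands a reaction energy of 1.0 kcal/mol in electronic energy between the minima at the two ends of the path at M06-2X/def2-TZVP//B3LYP-D3(BJ)/def2-SVP in the gas phase.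

What does the saddle point look like? The optimised structure has a single imaginary frequency of 795i cm-1. Within that mode, C5-O9 makes up 51% of the stretching of the four forming and breaking bonds in the imaginary mode, and C5-C1 makes up 44% of the stretching of the four forming and breaking bonds in the imaginary mode. At the transition state the reacting atoms form a ring of four atoms.

Your eye goes to the old ring. Along the path you meet C5-C1 measuring 1.46 Å at the reactant end of the path and then C5-C1 measuring 1.83 Å at the transition state. The forecast of 2.05 Å for C5-C1 was 0.22 Å too long.

What about the oxygen on the move? Here you have C5-O9 measuring 1.36 Å at the product end of the path and, back at the saddle point, C5-O9 measuring 1.81 Å at the transition state. The forecast of 2.00 Å for C5-O9 was 0.19 Å too long.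

The other two bonds complete the ring. One runs from C8-O9 measuring 1.43 Å at the reactant end of the path to C8-O9 measuring 2.22 Å at the transition state, and the other pairs C8-C1 measuring 2.50 Å with C8-C1 measuring 1.54 Å at the product end of the path.

Charges and bond orders need one convention of their own: the charges are IAO charges and the bond orders are of Wiberg's kind, in the IAO basis, at B3LYP-D3(BJ)/def2-SVP. Look at C1, where the calculation has a charge of -0.06 e on C1 at the reactant end of the path and then a charge of -0.32 e on C1 at the transition state. O9 shows a charge of -0.57 e on O9 at the reactant end of the path and then a charge of -0.73 e on O9 at the transition state.

How far has each bond come? The bond order of C8-C1 at the transition state, 0.12, is smaller than that of C5-O9, 0.43, and the bond order of C5-C1 at the transition state, 0.44, is larger than that of C8-O9, 0.15. C8-O9 stands at 87% of its change in bond order at the transition state, and C5-C1 stands at 56% of its change in bond order. C5-O9 stands at 39% of its change in bond order, and C8-C1 stands at 12% of its change in bond order. With such uneven progress, the transition state is less symmetric than the forecaster guessed. On average the four forming and breaking bonds stand at 48% of their change in bond order. The blind forecast that the transition state would be central holds: this is a central transition state.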